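`FC(F)(F)[N+:9](=[O:6])[O-:7].C[CH:2]=[CH2:5]`

Two bonds have to be made, O6-C5 and O7-C2. O6-N9 drops to a single bond, and C5-C2 drops to a single bond. What do the drawn structures settle? In `[O:6]=[N+:9]([O-:7])C(F)(F)F`, N9 carries a formal plus charge and O7 a formal minus charge, and the trifluoromethyl group stands on N9. In `[CH2:5]=[CH:2]C`, C2 bears the methyl group and C5 is the methylene end. In `C[C@H:2]1[CH2:5][O:6][N:9](C(F)(F)F)[O:7]1`, both N9 and O7 are neutral, and C2, O7, N9, O6 and C5 make up a ring of five atoms.

What has to be known beyond the drawing? The saddle point, to begin with. It was optimised at B3LYP-D3(BJ)/def2-SVP in the gas phase, as were the minima on both sides. At that saddle point the reacting atoms form a ring of five atoms, and its shape is exo. How high is the barrier there? What do other levels give on the same geometries? How far does each number stand from the one at the geometry's own level?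

Unless something else is named, an energy here is an electronic energy at B3LYP-D3(BJ)/def2-SVP in the gas phase, and a barrier is counted from the separated molecules. The optimised structures give the step a barrier of 13.9 kcal/mol in electronic energy above the separated molecules at B3LYP-D3(BJ)/def2-SVP in the gas phase. What do single points on those geometries bring? One calculation finds a barrier of 14.8 kcal/mol in electronic energy above the separated molecules at M06-2X/6-31G(d)//B3LYP-D3(BJ)/def2-SVP in the gas phase. Changing the basis set alone brings a barrier of 17.0 kcal/mol in electronic energy above the separated molecules at M06-2X/6-311+G(d,p)//B3LYP-D3(BJ)/def2-SVP in the gas phase. Changing the functional and the basis set again brings a barrier of 19.9 kcal/mol in electronic energy above the separated molecules at ωB97M-V/def2-TZVP//B3LYP-D3(BJ)/def2-SVP in the gas phase.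

And the far side of the saddle point, the product? The optimised minima give a reaction energy of -18.6 kcal/mol in electronic energy between the separate, relaxed molecules of the two sides at B3LYP-D3(BJ)/def2-SVP in the gas phase. The single points, in the same sequence, begin with a reaction energy of -33.2 kcal/mol in electronic energy between the separate, relaxed molecules of the two sides at M06-2X/6-31G(d)//B3LYP-D3(BJ)/def2-SVP in the gas phase. The next is a reaction energy of -28.7 kcal/mol in electronic energy between the separate, relaxed molecules of the two sides at M06-2X/6-311+G(d,p)//B3LYP-D3(BJ)/def2-SVP in the gas phase. The calculation closes the series with a reaction energy of -23.5 kcal/mol in electronic energy between the separate, relaxed molecules of the two sides at ωB97M-V/def2-TZVP//B3LYP-D3(BJ)/def2-SVP in the gas phase.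

How far, then, does each barrier stand from the one at the geometry's own level? In electronic energy in the gas phase, the change from B3LYP-D3(BJ)/def2-SVP to M06-2X/6-31G(d)//B3LYP-D3(BJ)/def2-SVP moves the barrier, counted from the separated molecules, by 1.0 kcal/mol, which counts as about the same. Next, in electronic energy in the gas phase, the change from B3LYP-D3(BJ)/def2-SVP to M06-2X/6-311+G(d,p)//B3LYP-D3(BJ)/def2-SVP raises the barrier, counted from the separated molecules, by 3.1 kcal/mol. Then, in electronic energy in the gas phase, the change from B3LYP-D3(BJ)/def2-SVP to ωB97M-V/def2-TZVP//B3LYP-D3(BJ)/def2-SVP raises the barrier, counted from the separated molecules, by 6.1 kcal/mol.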